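Start with the bonds that have to be made and broken: read `CC(=O)O/[CH:11]=[CH:10]/[CH:9]=[CH:4]\[CH:8]=[CH:7]/[CH:3]=[CH2:1]>>CC(=O)O[C@@H:11]1[CH2:1]\[CH:3]=[CH:7]/[CH:8]=[CH:4]\[CH:9]=[CH:10]/1` and put your finger on the two ends of the chain. Which bond is new? C1-C11 forms, and it joins those two ends. Which bond goes? None, as drawn. What happens to the double bonds along the chain? C1-C3 drops to a single bond, and so do C7-C8, C4-C9 and C10-C11. C3-C7 rises to a double bond, and so do C8-C4 and C9-C10. Where does that leave you? With `CC(=O)O[C@H:11]1\[CH:10]=[CH:9]/[CH:4]=[CH:8]\[CH:7]=[CH:3]/[CH2:1]1`, a ring of eight carbon atoms. The acetate group stays on C11.

Now put the open questions. How high is the barrier of this step? From which structure do you count it? What happens to that height when you change the level of theory, or the medium? And where does the step end?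

The step drawn here, read from left to right, is an 8 pi electrocyclic ring closure of an octatetraene. The barrier is counted from the lowest conformer of the tetraene; the reactant end of the computed path is a coiled form of the chain that lies above that conformer, so a height counted from that end is smaller and is not the barrier of the reaction.

One convention before any height: energies are given in electronic energy at ωB97M-V/def2-TZVP//B3LYP-D3(BJ)/def2-SVP in the gas phase and a barrier is counted from the reactant at its lowest located minimum, unless something else is named. How high is it, then? The calculation gives a barrier of 15.6 kcal/mol in electronic energy above the reactant at its lowest located minimum at ωB97M-V/def2-TZVP//B3LYP-D3(BJ)/def2-SVP in the gas phase.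

From where do you count? Two starting points stand in front of you, and each carries its own number for one saddle point. Move the zero to the second one and the computed saddle point carries a barrier of 5.8 kcal/mol in electronic energy above the minimum at the reactant end of the path at ωB97M-V/def2-TZVP//B3LYP-D3(BJ)/def2-SVP in the gas phase.

What does the level of theory do? Hold the structures still and change the method alone. The barrier in electronic energy above the reactant at its lowest located minimum in the gas phase, always with the saddle point and the minima on both sides as optimised at B3LYP-D3(BJ)/def2-SVP, comes to 11.7 kcal/mol at B3LYP-D3(BJ)/def2-SVP, 13.9 kcal/mol at M06-2X/6-311+G(d,p), 15.2 kcal/mol at M06-2X/def2-TZVP and 15.6 kcal/mol at ωB97M-V/def2-TZVP. Take the shifts one at a time. With B3LYP-D3(BJ)/def2-SVP as the reference, M06-2X/6-311+G(d,p)//B3LYP-D3(BJ)/def2-SVP gives a barrier, counted from the reactant at its lowest located minimum, that is 2.2 kcal/mol higher, in electronic energy in the gas phase. Next in line, with B3LYP-D3(BJ)/def2-SVP as the reference, M06-2X/def2-TZVP//B3LYP-D3(BJ)/def2-SVP gives a barrier, counted from the reactant at its lowest located minimum, that is 3.5 kcal/mol higher, in electronic energy in the gas phase.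

And the medium? The calculation tried three continuum models, so take them in turn. First, going from the gas phase to the SMD (solvation model based on density) continuum model of acetonitrile at B3LYP-D3(BJ)/def2-SVP, in electronic energy, moves the barrier, counted from the reactant at its lowest located minimum, by 0.6 kcal/mol: the two values count as about the same. Then, going from the gas phase to a conductor-like polarizable continuum model of toluene at B3LYP-D3(BJ)/def2-SVP, in electronic energy, moves the barrier, counted from the reactant at its lowest located minimum, by 0.6 kcal/mol: the two values count as about the same. Last, going from the gas phase to the SMD (solvation model based on density) continuum model of toluene at B3LYP-D3(BJ)/def2-SVP, in electronic energy, moves the barrier, counted from the reactant at its lowest located minimum, by 0.2 kcal/mol: the two values count as about the same.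

Where does the step lead? The step ends with a reaction energy that comes to -24.7 kcal/mol in electronic energy between the minima at the two ends of the path at ωB97M-V/def2-TZVP//B3LYP-D3(BJ)/def2-SVP in the gas phase. The step shows a reaction energy that comes to -19.7 kcal/mol in electronic energy between the minima at the two ends of the path at B3LYP-D3(BJ)/def2-SVP in the gas phase.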